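I start with the drawing: `c1ccc(-[c:1]2nc[cH:6][n:7][n:8]2)cc1.C[C:9]#[C:5]Br>>C[c:9]1[cH:6]cn[c:1](-c2ccccc2)[c:5]1Br.[N:7]#[N:8]`. C1 carries the phenyl group and sits between N8 and a second ring nitrogen. C6 carries a hydrogen and is bonded to N7. N7 and N8 are neighbours, and the six-membered ring holds three nitrogen atoms. On the other partner, C5 carries the bromine and C9 carries the methyl group.

Now I match the ends. C1-C5 forms and C6-C9 forms, so the phenyl-bearing carbon ends up next to the bromine-bearing carbon, and the methyl-bearing carbon ends up next to the carbon with the hydrogen. C1-N8 breaks and N7-C6 breaks, so N7 and N8 leave as dinitrogen. What remains is a new six-membered ring with one nitrogen atom, and the phenyl group, the bromine and the methyl group stand on three adjacent carbons. As drawn, from left to right, this step is a Diels-Alder reaction of a triazine or pyridazine with an alkyne in which dinitrogen leaves in the same kinetic step. From the saddle point the path followed at this level leads down to the aromatic ring and N2 and passes the bicyclic adduct's geometry without stopping at a minimum.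

That settles the structures. I turn to the energies with three questions. How high is the saddle point above the two reactants? How far does that number differ from one level to another? What is the reaction energy at each level?

The saddle point and the minima on both sides were optimised at B3LYP-D3(BJ)/def2-SVP in gas phase. Every other level is a single point on those geometries. I fix the convention now: energies are given in electronic energy at B3LYP-D3(BJ)/def2-SVP in the gas phase, unless something else is named, and a barrier is counted from the separated molecules.

I take the shifts one level at a time. In electronic energy in the gas phase, the change from B3LYP-D3(BJ)/def2-SVP to B3LYP/6-31G(d)//B3LYP-D3(BJ)/def2-SVP raises the barrier, counted from the separated molecules, by 11.0 kcal/mol. With the same basis set and the next functional, in electronic energy in the gas phase, the change from B3LYP-D3(BJ)/def2-SVP to M06-2X/6-31G(d)//B3LYP-D3(BJ)/def2-SVP raises the barrier, counted from the separated molecules, by 2.7 kcal/mol. With the same functional and the next basis set, in electronic energy in the gas phase, the change from B3LYP-D3(BJ)/def2-SVP to M06-2X/def2-TZVP//B3LYP-D3(BJ)/def2-SVP raises the barrier, counted from the separated molecules, by 5.6 kcal/mol. With that basis set and one further functional, in electronic energy in the gas phase, the change from B3LYP-D3(BJ)/def2-SVP to ωB97X-D/def2-TZVP//B3LYP-D3(BJ)/def2-SVP raises the barrier, counted from the separated molecules, by 7.5 kcal/mol.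

I turn from the shifts to the barriers themselves, in the same order: with the saddle point and the minima on both sides kept as optimised at B3LYP-D3(BJ)/def2-SVP, the barrier in electronic energy above the separated molecules in the gas phase comes to 21.0 kcal/mol at B3LYP-D3(BJ)/def2-SVP, 32.0 kcal/mol at B3LYP/6-31G(d), 23.7 kcal/mol at M06-2X/6-31G(d), 26.6 kcal/mol at M06-2X/def2-TZVP and 28.5 kcal/mol at ωB97X-D/def2-TZVP.

Now the whole step, from the reactants to the ring and dinitrogen. The calculation gives a -96.4 kcal/mol reaction energy in electronic energy between the separate, relaxed molecules of the two sides at B3LYP-D3(BJ)/def2-SVP in the gas phase. Next comes a -91.5 kcal/mol reaction energy in electronic energy between the separate, relaxed molecules of the two sides at B3LYP/6-31G(d)//B3LYP-D3(BJ)/def2-SVP in the gas phase. I write down a -99.1 kcal/mol reaction energy in electronic energy between the separate, relaxed molecules of the two sides at M06-2X/6-31G(d)//B3LYP-D3(BJ)/def2-SVP in the gas phase. Then I note a -98.3 kcal/mol reaction energy in electronic energy between the separate, relaxed molecules of the two sides at M06-2X/def2-TZVP//B3LYP-D3(BJ)/def2-SVP in the gas phase. The list closes with a -98.1 kcal/mol reaction energy in electronic energy between the separate, relaxed molecules of the two sides at ωB97X-D/def2-TZVP//B3LYP-D3(BJ)/def2-SVP in the gas phase.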